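The bonds that have to be made and broken are read off between the labelled atoms of `COC(=O)[C@@:1]12C[C@H](NC(C)=O)[C@@H:9]([CH:4]=[CH:8]1)[O:7][C:2]2=O>>COC(=O)[C:1]1=[CH:8][CH:4]=[CH:9][C@@H](NC(C)=O)C1.O=[C:2]=[O:7]`. As drawn, from left to right, this step is a retro-Diels-Alder loss of carbon dioxide from the bicyclic adduct of a 2-pyrone and an alkene. C1-C2 and C9-O7 break, and the drawing joins no pair of atoms that were apart. Between atoms that stay bonded, C1-C8 rises to a double bond, C4-C9 rises to a double bond, O7-C2 rises to a double bond, and C8-C4 drops to a single bond. The reactant is a bicyclic lactone with C1 and C9 as its bridgeheads. Three bridges link these two atoms: the alkene carbons C8 and C4, with C8 on C1 and C4 on C9; the lactone unit, with its carbonyl carbon C2 on C1 and its ring oxygen O7 on C9; and a saturated two-carbon bridge, whose methylene end stands on C1 and whose other carbon, bearing the acetamido group, stands on C9. C1 is a quaternary carbon: beyond its three ring bonds it bears the methyl ester group. C9 bears one hydrogen, and C4 and C8 bear one hydrogen each. C2 bears a carbonyl oxygen beside O7. New in the organic product is a six-membered carbocycle with a conjugated diene running through C1, C8, C4 and C9; C1 now bears the ester group on a double bond. C2 and O7 leave as carbon dioxide. The geometries come from B3LYP-D3(BJ)/def2-SVP; the barriers, electronic energies in the gas phase, count from the reactant at its lowest located minimum. This step's barrier is 34.7 kcal/mol at M06-2X/def2-TZVP and 34.0 kcal/mol at ωB97M-V/def2-TZVP: it moves by -0.7 kcal/mol. Among the 244 steps of its class computed alike the median move is -0.5 kcal/mol; between -0.7 kcal/mol and -0.2 kcal/mol lie eight of ten: this step lies at the lower edge of that span. The rule to carry over to a next step of this class computed alike: barrier at M06-2X/def2-TZVP plus the class's median gives the barrier at ωB97M-V/def2-TZVP, within 0.3 kcal/mol for eight of ten or more of the steps counted. This step's own two misses: 0.7 kcal/mol with nothing added, 0.2 kcal/mol with the median added (34.2 kcal/mol against 34.0 kcal/mol); the second is within the allowance. This step is one of the 244 steps counted.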